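Student: In how many ways can `C[N-:8][N+:6]#[C:7]C(F)(F)F` add to `CCC[CH:2]=[CH2:3]`, and how do those ways compare?

Tutor: Which carbon of the double bond ends up on N8, C2 or C3? That single choice separates the two paths, so let us start from the structures and keep the labels in view.

The first molecule is a chain of three heavy atoms: N8, N6 and C7. N8 carries a methyl group and the formal negative charge, N6 carries the formal positive charge, and C7 carries the trifluoromethyl group. In the second molecule, C2 carries the propyl chain and C3 is the methylene end of the double bond. Each end of the chain takes one carbon of the double bond, so a ring of five atoms closes, and there are two ways of pairing the ends.

One way, the substituted carbon at nitrogen path, forms C7-C3 and N8-C2 and gives `CCC[C@@H:2]1[CH2:3][C:7](C(F)(F)F)=[N:6][N:8]1C`. Its ring has C2 joined directly to N8, with the methylene C3 next to C7. The other way, the substituted carbon at carbon path, forms C7-C2 and N8-C3 and gives `CCC[C@H:2]1[CH2:3][N:8](C)[N:6]=[C:7]1C(F)(F)F`. Here C2 is joined directly to C7, and the methylene C3 is next to N8. In each product, C2-C3 drops to a single bond, and C7-N6 drops from a triple to a double bond.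

That leaves some open questions. How long are the forming bonds at each transition state? How high is each barrier from the common zero? What do the charges look like on the atoms of the double bond?

One note on terms before we go on: the bond orders are of Wiberg's kind, in the IAO basis and the charges are IAO charges, at B3LYP-D3(BJ)/def2-SVP.

Start with the geometries. On each path, the reacting atoms at the transition state form a ring of five atoms. The optimised structure has 2.33 Å for C7-C3 and 2.57 Å for N8-C2 at the transition state of the substituted carbon at nitrogen path. Its rival has 2.33 Å for C7-C2 and 2.51 Å for N8-C3 at the transition state of the substituted carbon at carbon path. Where do these structures stand on the way from the separated molecules to the ring? The transition state is early in both paths.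

Now for the barriers. Unless something else is named, an energy here is an electronic energy at ωB97M-V/def2-TZVP on geometries from B3LYP-D3(BJ)/def2-SVP in the gas phase, and a barrier is counted from the separated molecules. The calculation finds that the barrier in electronic energy above the separated molecules at ωB97M-V/def2-TZVP//B3LYP-D3(BJ)/def2-SVP in the gas phase on the substituted carbon at nitrogen path, 6.2 kcal/mol, and that on the substituted carbon at carbon path, 7.0 kcal/mol, are about the same. Put as a single gap, the barrier in electronic energy above the separated molecules at ωB97M-V/def2-TZVP//B3LYP-D3(BJ)/def2-SVP in the gas phase of the substituted carbon at carbon path and that of the substituted carbon at nitrogen path lie 0.8 kcal/mol apart, which counts as about the same. For the verdict, the substituted carbon at nitrogen path and the substituted carbon at carbon path lie too close to name a winner.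

What about the two rings once they have closed? Here, the reaction energy in electronic energy between the separate, relaxed molecules of the two sides at ωB97M-V/def2-TZVP//B3LYP-D3(BJ)/def2-SVP in the gas phase on the substituted carbon at carbon path, -74.9 kcal/mol, is higher than that on the substituted carbon at nitrogen path, -76.2 kcal/mol.

Next, look at the charges, beginning with the two ends of the chain: the two paths are about the same in the charge on C7 and the charge on N8, all at the transition state. That leaves the two carbons of the double bond. The computed structure has C3 with a charge of -0.30 e at the transition state of the substituted carbon at nitrogen path and C2 with a charge of -0.11 e. The other path has C3 with a charge of -0.29 e at the transition state of the substituted carbon at carbon path and C2 with a charge of -0.12 e.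

A second pair of barriers comes from the method that supplied the geometries: the barrier in electronic energy above the separated molecules at B3LYP-D3(BJ)/def2-SVP in the gas phase on the substituted carbon at nitrogen path, 1.5 kcal/mol, and that on the substituted carbon at carbon path, 2.2 kcal/mol, are about the same.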